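Here is the problem as it is set. Take the reaction `[H]/[N:2]=[CH:7]/C[C:3](=O)[CH2:9][NH:1]C>>O=[C:3]1C[CH:7]1[NH2:2].C[N:1]=[CH2:9]`, in which the reactant `[H]/[N:2]=[CH:7]/C[C:3](=O)[CH2:9][NH:1]C` gives the two products `[NH2:2][CH:7]1C[C:3]1=O` and `[CH2:9]=[N:1]C`. How high is the barrier above the reactant, and of N2-H1 and C7-C3, which is further along at the transition state? The convention for the answer comes next. The saddle point and the energies are the RGD1 data set's: electronic energies at B3LYP-D3/TZVP in the gas phase, each side as the set optimised it, each molecule on its own. The set assigned the saddle point to this reaction with a trained classifier and reports no path followed from it at a DFT level. Bond orders (Wiberg, IAO basis) and IAO charges are ours, at B3LYP-D3(BJ)/def2-SVP on the set's geometries.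

Now read the structures with me. Which bonds change? In the reactant H1 sits on the amine nitrogen N1; in the product it sits on N2. So N1-H1 breaks and N2-H1 forms. C9-C3 breaks, which sets the small imine apart from the rest. C7-C3 forms, and with the methylene carbon between them a three-membered ring closes. What kind of transition state is this? The reacting atoms form a ring of six atoms.

What would you say without a computer? The forecaster reasoned that the cyclopropanone product should lie high above the reactant, and that the barrier should sit above that again. It reasoned that joining C3 to C7 would demand a tight geometry while C9 departs. The forecaster thought that the lone pair on N1 would help to push out C9-C3 and that the basic N2 would accept the hydrogen readily. For H1 the forecaster argued that N1 should turn acidic as it takes on iminium character, so that the hydrogen should lie somewhat closer to N2.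

How high, then? The calculation gives a 74.0 kcal/mol barrier above the reactant. On that height: the blind forecast of 75.0 kcal/mol for the barrier lies 1.0 kcal/mol over the calculated value and counts as a hit. The two products come out with a reaction energy of 47.8 kcal/mol. For the way back you find a reverse barrier above the separate products that comes to 26.1 kcal/mol.

Where is H1? The optimised saddle point has N2-H1 at 1.09 Å at the transition state and N1-H1 at 1.57 Å. The forecast of 1.22 Å for N2-H1 is 0.13 Å longer than the calculated value and counts as a hit. As for the bond to N1, the forecast of 1.40 Å for N1-H1 is 0.17 Å shorter than the calculated value.

How far has each of the two new bonds come? In shares of change, N2-H1 has made 73% of its change in bond order, and C7-C3 has made 47% of its change in bond order.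

The answer: a barrier of 74.0 kcal/mol above the reactant at B3LYP-D3/TZVP; N2-H1 further along than C7-C3 at the transition state.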